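In the reaction `C[C:2]#[N+:6][N-:3]/[C:7](C)=[N:8]/c1ccc(Cl)cc1>>C[c:2]1[n:6][n:3][c:7](C)[n:8]1-c1ccc(Cl)cc1`, a methyl group sits on C2, a second methyl group sits on C7, and a para-chlorophenyl group sits on N8. As drawn, from left to right, this step is a ring closure of an N-imidoyl nitrile imine to a 4H-1,2,4-triazole. The reactant is an open chain of five atoms, C2, N6, N3, C7 and N8, with C2 and N8 at its two ends. C2 carries a triple bond to N6, which bears the formal positive charge; N3 bears the formal negative charge and is singly bonded to N6 and to C7. C7 carries a double bond to N8. The new bond is C2-N8, which closes a five-membered ring of two carbon and three nitrogen atoms. In the same step, C2-N6 drops to a double bond, N3-C7 rises to a double bond, and C7-N8 drops to a single bond. The product is neutral, with the formal charges on N6 and N3 gone, and N8 now bears C2, C7 and the aryl group. In this class one molecule passes through the saddle point; its barriers here are measured from the reactant at its lowest located minimum, at B3LYP-D3(BJ)/def2-SVP, gas phase, on that level's own geometries and harmonic frequencies. A barrier with zero-point energy is the electronic barrier plus the change in the energy that vibrations retain at absolute zero. This step's barrier is 5.2 kcal/mol in electronic energy and 4.7 kcal/mol with zero-point energy: a correction of -0.5 kcal/mol. Four in five of 33 counted steps of the class show a correction from -0.7 kcal/mol to -0.4 kcal/mol, median -0.5 kcal/mol; this step's correction lies inside that range. With 0.5 kcal/mol taken off, the electronic barrier met the barrier with zero-point energy within 0.2 kcal/mol in at least four of five counted steps; the same serves for a further step of the class. On this step the rule predicts 4.7 kcal/mol, the calculation finds 4.7 kcal/mol, 0.0 kcal/mol away, inside the margin.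

How often such an estimate holds was counted on some computed cases of the class; for further cases it may hold less often.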